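In `CC(=O)[N-:1]/[N+:5](C)=[N:3]/C.C[C:7](CC#N)=[CH2:9]>>CC(=O)[N:1]1[N:5](C)[N:3](C)[CH2:9][C@:7]1(C)CC#N`, which bonds have to be made? You need N3-C9 and N1-C7. The step drawn here, read from left to right, is a 1,3-dipolar cycloaddition of an azimine to an alkene. What are the two partners? One is a chain of three nitrogens, N1, N5 and N3. N1 carries the formal negative charge and an acetyl group, N5 carries the formal positive charge and a methyl group, and N3 carries a methyl group and is double-bonded to N5. The other is an alkene, with C9 as its bare methylene end and C7 bearing a methyl group and a cyanomethyl group. Which end of the chain bonds to which carbon? N3 bonds to the methylene carbon C9, and N1 bonds to the substituted carbon C7. And what has to be broken? No bond is lost outright: N3-N5 drops to a single bond, and C9-C7 drops to a single bond. What do you get? You get a five-membered ring of N1, N5, N3, C9 and C7 with no formal charge on it, and C7 is now a stereocentre holding N1, C9, the methyl group and the cyanomethyl group. All barriers rest on electronic energies from B3LYP-D3(BJ)/def2-SVP; every barrier is taken from the separated molecules; the geometries are those optimised in the gas phase, and a solvent model enters by single-point energies on them. The path computed for this step runs through the exo saddle point. For this step the calculation gives a barrier of 10.0 kcal/mol in a conductor-like polarizable continuum model of acetonitrile and of 9.2 kcal/mol in the SMD (solvation model based on density) continuum model of acetonitrile, a shift of -0.8 kcal/mol with the change of model. With 224 steps of this class counted, the same change of model shifts the barrier by -0.7 kcal/mol in the median, and by -1.2 kcal/mol to -0.3 kcal/mol in eight of ten; this step, itself counted, lies within that span. For a further step that belongs to this class, take 0.7 kcal/mol off its barrier in the conductor-like model of acetonitrile to estimate the one in the SMD model of acetonitrile, in most cases within 0.5 kcal/mol, the farthest that the span runs from its median; the margin takes up the spread of the shift: how near a continuum model comes to a real solvent is another matter; the margin of this class is larger than half of its median shift (0.5 kcal/mol against 0.7 kcal/mol): in eight of ten counted steps the barrier shifts the same way, by -1.2 kcal/mol at one end and -0.3 kcal/mol at the other. Carried out on this step, the rule gives 10.0 kcal/mol less 0.7 kcal/mol, that is 9.3 kcal/mol; computed in the SMD model of acetonitrile, the barrier is 9.2 kcal/mol; the two lie 0.1 kcal/mol apart, inside the margin; had nothing been taken off, 0.8 kcal/mol would lie between the two.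

How often such an estimate holds was counted on some computed cases of the class; for further cases it may hold less often.

On the same geometries the more reliable ωB97M-V/def2-TZVP puts this step's gas-phase barrier 8.4 kcal/mol higher than B3LYP-D3(BJ)/def2-SVP does.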